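Bonds to sort out in `C[C:5](O)=[O:1].[H]/[N:8]=[CH:7]/C>>C[C@:5]1(O)[O:1][C@@H:7](C)[NH:8]1`, by label: C5-N8 forms, O1-C7 forms, C5-O1 drops to a single bond, C7-N8 drops to a single bond. A class here gathers steps in which the same bonds change; in this step a carbon-nitrogen bond forms, a carbon-oxygen bond forms, a carbon-nitrogen double bond becomes a single bond and a carbon-oxygen double bond becomes a single bond; its fellow members are steps that start from two molecules, from a public data set, recomputed here. For the class it counts which bonds change and which of them share an atom, nothing else in the molecules; no member has more than 9 non-hydrogen atoms.

Now the molecules, for my own later reference. The one on the left is acetic acid. Its carboxyl carbon C5 carries a methyl group and a hydroxyl group, and O1 is the carbonyl oxygen, doubly bonded to C5. The one on the right is ethanimine, the imine of acetaldehyde. N8 carries one hydrogen, and C7 carries one hydrogen and a methyl group. Neither molecule has a formal charge. Each new bond joins an atom of the acid to an atom of the imine: acid carbon to imine nitrogen, imine carbon to acid oxygen. At the saddle point C5, O1, C7 and N8 form a ring of four atoms.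

Two molecules give one, with no atom lost. What's new in the product is a four-membered ring with one oxygen and one nitrogen, and each ring carbon sits between O1 and N8. C5 now bears methyl, hydroxyl, O1 and N8, all by single bonds. C7 bears methyl, hydrogen, O1 and N8. N8 bears its hydrogen and two ring carbons, and O1 bears two ring carbons. C5 and C7 are both stereocentres, each drawn with a defined configuration.

Measured from the separated molecules, the two barriers share one level, B3LYP-D3(BJ)/def2-SVP, which also gave geometries and harmonic frequencies; each gas counts as ideal, 1 atm, 298.15 K; in this class two molecules meet at the saddle point. From electronic to Gibbs free energy a barrier adds three changes: zero-point energy, thermal enthalpy, and entropy times minus the temperature. A correction of +13.8 kcal/mol leads from this step's barrier of 49.4 kcal/mol in electronic energy to 63.2 kcal/mol in free energy. Taken alone the entropy term amounts to +13.7 kcal/mol; joining two freely moving molecules into one unit at the saddle point trades translation and rotation for vibration. 46 of this class's steps give a median correction of +14.1 kcal/mol; their middle four fifths span +12.8 kcal/mol to +15.1 kcal/mol; the step told here lies inside that range. With 14.1 kcal/mol added, the electronic barrier met the barrier in free energy within 1.3 kcal/mol in at least four of five counted steps; the same serves for a further step of the class. Tried on this step: 49.4 kcal/mol and 14.1 kcal/mol add up to 63.5 kcal/mol; the calculation gives 63.2 kcal/mol: 0.3 kcal/mol off, inside the margin.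

How often such an estimate holds was counted on some computed cases of the class; for further cases it may hold less often.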